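On seeing the two structures, the forecaster thought of a cycloaddition that would close a five-membered ring through one transition state. The drawn molecules set the frame: partner A is `[CH2:7]=[N+:5]([O-:1])CC`, which bears O1, N5 and C7, and partner B is `[CH2:2]=[C:6](C)[N+](=O)[O-]`, which bears C2 and C6. In partner A the nitrogen N5 carries an ethyl group, a formal positive charge and a double bond to the methylene carbon C7, and O1 carries the formal negative charge. In partner B the methylene carbon C2 is doubly bonded to C6, and C6 bears a methyl group and a nitro group. In the product `CC[N:5]1[CH2:7][C@@:6](C)([N+](=O)[O-])[CH2:2][O:1]1` the bond C7-C6 is a new bond and O1-C2 is a new bond, so that O1, N5, C7, C6 and C2 make up a ring.

The forecaster reasoned that the nitro group would pull electron density out of the double bond and would leave C2 as the most electrophilic carbon. It reasoned that the bond from oxygen to C2 should profit from the strongest orbital match and should therefore be short at the saddle point. The forecaster argued that C7-C6 would have to form at a carbon already carrying the methyl and the nitro group, so that this contact should stay long. To the forecaster the pairing of atoms asked about was the less favourable one, and it expected the barrier to be moderate for an addition of this type. The forecaster judged that both new bonds would still be some way from their final lengths, and it concluded that the transition state should sit about midway along the path.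

The geometry comes first. In the calculation the reacting atoms form a ring of five atoms at the saddle point, in the endo arrangement, and the path has a single stage. For the carbon-carbon contact the optimised structure has a C7-C6 distance of 2.24 Å at the transition state, to be set against a C7-C6 distance of 1.56 Å at the product end of the path. The blind forecast of 2.40 Å for C7-C6 at the transition state was 0.16 Å too long. The carbon-oxygen contact is found as an O1-C2 distance of 1.91 Å, and the ring as finally closed has an O1-C2 distance of 1.42 Å at the product end of the path. On this second length, the blind forecast of 2.05 Å for O1-C2 at the transition state was 0.14 Å too long, which counts as a hit.

How far the electrons have moved is a separate question from the distances, and it needs a definition: by bond order is meant the Wiberg bond order in the IAO basis, by charge the IAO charge, at B3LYP-D3(BJ)/def2-SVP. At the saddle point the bond order of O1-C2 at the transition state, 0.48, is larger than that of C7-C6, 0.33. The bonds that were already there appear as C7-N5 with a bond order of 1.43 at the transition state, C6-C2 with a bond order of 1.38 and N5-O1 with a bond order of 1.18. For the two new bonds, C7-C6 has covered 34% of the way to its product bond order, and O1-C2 has covered 48% of the way to its product bond order. As a mean over both, the two forming bonds have made 41% of their change in bond order on average. Regarding the place of the saddle point on the path, the blind forecast that the transition state would be central holds: this is a central transition state.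

The flow of charge between the molecules can be read from the same analysis: partner A has given up 0.12 e of charge at the transition state. The frontier orbitals point the same way, because the gap from the HOMO of partner A to the LUMO of partner B at B3LYP-D3(BJ)/def2-SVP, 3.6 eV, is smaller than the gap from the HOMO of partner B to the LUMO of partner A at B3LYP-D3(BJ)/def2-SVP, 7.4 eV.

What remains is the energy, and here a convention is needed: unless something else is named, an energy here is an electronic energy at ωB97M-V/def2-TZVP on geometries from B3LYP-D3(BJ)/def2-SVP in the gas phase, and a barrier is counted from the complex of the two partners. Splitting the height of the saddle point into parts, the electronic distortion energy of partner A at B3LYP-D3(BJ)/def2-SVP in the gas phase, 12.9 kcal/mol, and that of partner B, 12.6 kcal/mol, are about the same. Against this cost stands an electronic interaction energy of -24.7 kcal/mol between the two distorted partners at the transition state at B3LYP-D3(BJ)/def2-SVP in the gas phase. Over the whole step the computed change is a reaction energy in electronic energy between the minima at the two ends of the path at ωB97M-V/def2-TZVP//B3LYP-D3(BJ)/def2-SVP in the gas phase that comes to -26.5 kcal/mol. The height of the saddle point depends on the functional: among the others tried, one calculation yields a 10.3 kcal/mol barrier in electronic energy above the complex of the two partners at PBE0-D3(BJ)/def2-TZVP//B3LYP-D3(BJ)/def2-SVP in the gas phase, and another yields a 14.6 kcal/mol barrier in electronic energy above the complex of the two partners at ωB97X-D/def2-TZVP//B3LYP-D3(BJ)/def2-SVP in the gas phase. The reference treatment arrives at a 13.1 kcal/mol barrier in electronic energy above the complex of the two partners at ωB97M-V/def2-TZVP//B3LYP-D3(BJ)/def2-SVP in the gas phase. With respect to that quantity, the blind forecast of 17.0 kcal/mol for the barrier in electronic energy above the complex of the two partners at ωB97M-V/def2-TZVP//B3LYP-D3(BJ)/def2-SVP in the gas phase was 3.9 kcal/mol too high.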